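`c1coc(/[CH:7]=[CH:4]/[CH:5]=[CH2:9])c1.CO/[CH:3]=[CH:2]/C#N`

Two bonds have to be made, C9-C3 and C7-C2, in `c1coc(/[CH:7]=[CH:4]/[CH:5]=[CH2:9])c1.CO/[CH:3]=[CH:2]/C#N>>CO[C@H:3]1[CH2:9][CH:5]=[CH:4][C@H:7](c2ccco2)[C@@H:2]1C#N`. C9-C5 drops to a single bond, C4-C7 drops to a single bond, C3-C2 drops to a single bond, and C5-C4 rises to a double bond. As drawn, from left to right, this step is a Diels-Alder reaction. The new ring in the drawn product has six members: C3, C9, C5, C4, C7 and C2. C2 bears the cyano group, C3 the methoxy group and C7 the furan ring. The saddle point is endo, with the cyano group as the reference group, and its reacting atoms form a ring of six atoms.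

Before a barrier can mean anything, three things have to be known. Above what is it counted? With which method is the energy evaluated on a fixed geometry? And does a surrounding medium move it? One saddle point can carry several barriers, all correct. Each number has to arrive with its zero, its level and its medium.

A convention has to come in here: unless something else is named, barriers are counted from the separated molecules and given in electronic energy, in the gas phase, at ωB97M-V/def2-TZVP//B3LYP-D3(BJ)/def2-SVP. The calculation gives a barrier of 25.7 kcal/mol above the separated molecules, in electronic energy at ωB97M-V/def2-TZVP//B3LYP-D3(BJ)/def2-SVP in the gas phase. Is that zero the one to trust? The two partners also form a complex, and the minimum at the reactant end of the path is a starting point of its own. That same saddle point carries a barrier of 29.0 kcal/mol above the complex of the two partners, in electronic energy at ωB97M-V/def2-TZVP//B3LYP-D3(BJ)/def2-SVP in the gas phase. How far apart do the two zeros lie on the geometries' own level? Counted from the complex of the two partners the barrier in electronic energy at B3LYP-D3(BJ)/def2-SVP in the gas phase is 4.6 kcal/mol higher than counted from the separated molecules. Keep basis-set superposition in mind: with a double-zeta basis, partners that sit close use each other's basis functions, so the complex and the saddle point both come out a few kcal/mol too low relative to the separated molecules.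

Now hold the geometries fixed and change only the method for the energy. What becomes of the barrier above the separated molecules? Side by side, the barrier in electronic energy above the separated molecules in the gas phase, always with the saddle point and the minima on both sides as optimised at B3LYP-D3(BJ)/def2-SVP, comes to 19.7 kcal/mol at B3LYP-D3(BJ)/def2-SVP, 30.6 kcal/mol at B3LYP/6-31G(d), 23.4 kcal/mol at B3LYP-D3(BJ)/def2-TZVP, 24.6 kcal/mol at ωB97X-D/6-311+G(d,p) and 25.7 kcal/mol at ωB97M-V/def2-TZVP. Each shift against the geometries' own level needs stating on its own. Taking the levels in turn, from B3LYP-D3(BJ)/def2-SVP to B3LYP/6-31G(d)//B3LYP-D3(BJ)/def2-SVP the barrier, counted from the separated molecules, rises by 10.9 kcal/mol; both barriers are in electronic energy in the gas phase. Next, from B3LYP-D3(BJ)/def2-SVP to B3LYP-D3(BJ)/def2-TZVP//B3LYP-D3(BJ)/def2-SVP the barrier, counted from the separated molecules, rises by 3.7 kcal/mol; both barriers are in electronic energy in the gas phase. Then, from B3LYP-D3(BJ)/def2-SVP to ωB97X-D/6-311+G(d,p)//B3LYP-D3(BJ)/def2-SVP the barrier, counted from the separated molecules, rises by 4.9 kcal/mol; both barriers are in electronic energy in the gas phase.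

One question remains: does a continuum medium move the barrier? For acetonitrile, going from the gas phase to a conductor-like polarizable continuum model of acetonitrile at B3LYP-D3(BJ)/def2-SVP, in electronic energy, moves the barrier, counted from the separated molecules, by 0.9 kcal/mol: the two values count as about the same. With a second model of acetonitrile, going from the gas phase to the SMD (solvation model based on density) continuum model of acetonitrile at B3LYP-D3(BJ)/def2-SVP, in electronic energy, moves the barrier, counted from the separated molecules, by 0.7 kcal/mol: the two values count as about the same. For toluene, going from the gas phase to a conductor-like polarizable continuum model of toluene at B3LYP-D3(BJ)/def2-SVP, in electronic energy, moves the barrier, counted from the separated molecules, by 0.5 kcal/mol: the two values count as about the same.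

Where does the step lead? The path ends at `CO[C@H]1CC=C[C@H](c2ccco2)[C@@H]1C#N`. The step has a reaction energy that comes to -28.9 kcal/mol between the minima at the two ends of the path, in electronic energy at ωB97M-V/def2-TZVP//B3LYP-D3(BJ)/def2-SVP in the gas phase. The path shows a reaction energy that comes to -21.7 kcal/mol between the minima at the two ends of the path, in electronic energy at B3LYP-D3(BJ)/def2-SVP in the gas phase.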